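Imagine you are the forecaster, with these two structures and nothing else in front of you: `c1ccc(Oc2cc[c:5]([N+:1]#[C-:8])cc2)cc1>>c1ccc(Oc2cc[c:5]([C:8]#[N:1])cc2)cc1`. The step drawn here, read from left to right, is a rearrangement of an isocyanide to a nitrile. The forecaster pictured the cyano fragment swinging around on the ring, so that its carbon would end up where its nitrogen had been.

What can you read off the drawing yourself? On the left, the ring carbon C5 is bonded to N1. N1 carries a formal plus charge and is triple-bonded to C8, which carries a formal minus charge and has no other neighbour. On the right, C8 is bonded to C5, N1 is the terminal atom of the triple bond, and the formal charges are gone. C5 stands para to the oxygen of the phenoxy group, and that oxygen links the two benzene rings. So C5-C8 forms and C5-N1 breaks, and those are the two bonds to watch.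

How hard should that swing be? The forecaster reasoned that the fragment would have to bend out of its straight line. It reasoned that C5 would have to bridge N1 and C8 at once, and that this bridging would cost energy. What might pay some of that back? The forecaster argued that the aryl group could stabilise positive character at C5 through its pi system. The forecaster judged that the para phenoxy group should lower the barrier a little further by easing that partly cationic carbon. The forecaster concluded that the bending and bridging would still outweigh this help.

And the geometry at the top of the climb? The forecaster expected C5-N1 to be clearly stretched from its starting length. C5-C8 should still be long at that point, somewhat longer than the stretched C5-N1. What about the position of that top along the path? The forecaster judged the nitrile to be much more stable than the isocyanide, and it reasoned that the step should be strongly exothermic. It concluded that the transition state should lie early, with a geometry that would still look more like the isocyanide than the nitrile.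

So much for the structures alone; now for the calculation. You need the terms of every energy that comes next: unless something else is named, an energy here is an enthalpy at ωB97M-V/def2-TZVP on geometries from B3LYP-D3(BJ)/def2-SVP in the gas phase, and a barrier is counted from the reactant at its lowest located minimum. How much does the whole change give back? The calculation arrives at a reaction energy in enthalpy between the separate, relaxed molecules of the two sides at ωB97M-V/def2-TZVP//B3LYP-D3(BJ)/def2-SVP in the gas phase that comes to -20.3 kcal/mol.

How high is the climb on the way there? On the geometries optimised at B3LYP-D3(BJ)/def2-SVP, the saddle point's and those of the minima on both sides, the barrier in enthalpy above the reactant at its lowest located minimum in the gas phase comes to 39.9 kcal/mol at B3LYP-D3(BJ)/def2-SVP, 35.6 kcal/mol at M06-2X/6-311+G(d,p), 35.8 kcal/mol at PBE0-D3(BJ)/def2-TZVP, 36.3 kcal/mol at ωB97X-D/6-311+G(d,p) and 35.1 kcal/mol at ωB97M-V/def2-TZVP. The blind forecast of 37.0 kcal/mol for the barrier in enthalpy above the reactant at its lowest located minimum at ωB97M-V/def2-TZVP//B3LYP-D3(BJ)/def2-SVP in the gas phase was 1.9 kcal/mol too high, which counts as a hit.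

Does a surrounding solvent move that barrier? Going from the gas phase to the SMD (solvation model based on density) continuum model of acetonitrile at B3LYP-D3(BJ)/def2-SVP, in electronic energy, moves the barrier, counted from the reactant at its lowest located minimum, by 0.5 kcal/mol, which counts as about the same. For the second solvent, going from the gas phase to the SMD (solvation model based on density) continuum model of toluene at B3LYP-D3(BJ)/def2-SVP, in electronic energy, moves the barrier, counted from the reactant at its lowest located minimum, by 0.3 kcal/mol, which counts as about the same.

Now the geometry, starting with the bond that is lost. It opens with a C5-N1 distance of 1.38 Å at the reactant end of the path. Next comes a C5-N1 distance of 1.81 Å at the transition state. The forecast of 1.80 Å for C5-N1 was 0.01 Å too short, which counts as a hit.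

Turn to the new bond. It ends the path with a C5-C8 distance of 1.43 Å at the product end of the path. On the way there the calculation has a C5-C8 distance of 1.62 Å at the transition state. The forecast of 1.90 Å for C5-C8 was 0.28 Å too long.

How far have the two bonds come? The bond orders are of Wiberg's kind, in the IAO basis and the charges are IAO charges, at B3LYP-D3(BJ)/def2-SVP. In bond orders you have C5-C8 with a bond order of 0.72 at the transition state and C5-N1 with a bond order of 0.43. As a share of the whole change, C5-C8 has covered 65% of the way to its product bond order, and C5-N1 has covered 61% of the way to its product bond order. On average the two forming and breaking bonds stand at 63% of their change in bond order. The pair of bonds shows a synchronicity of 0.97 at the transition state. Along the path the bonds change in one stage.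

And the position of the transition state on the path? The blind forecast that the transition state would be early does not hold: the transition state is late.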